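Take this reaction and keep the labels in view: `[BH3-:8][NH3+:9].C[CH:6]=[O:7]>>[BH2:8][NH2:9].C[CH2:6][OH:7]`. As drawn, from left to right, this step is a transfer of two hydrogens from an amine borane to a carbonyl group.

Which bonds have to be made, and which broken? Two bonds form, H9-O7 and H8-C6, and two break, H9-N9 and B8-H8. Read those four labels as two transfers: H8 passes from B8 to C6, and H9 passes from N9 to O7. You can see that the two hydrogens start on neighbouring atoms of one molecule and end on neighbouring atoms of the other.

What is the molecule that gives them up? It is the amine borane, `[BH3-:8][NH3+:9]`. B8 and N9 are joined by a single bond; B8 carries three hydrogens and a formal negative charge, and N9 carries three hydrogens and a formal positive charge. H8 is one of the three on B8, H9 one of the three on N9, and the other four hydrogens stay on their atoms as drawn.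

And the molecule that receives them? It is acetaldehyde, `C[CH:6]=[O:7]`. C6 bears a methyl group and one hydrogen and is double-bonded to O7, which bears nothing else. C6-O7 drops to a single bond.

What do you have at the end? Ethanol, `C[CH2:6][OH:7]`, holds the new H8-C6 and H9-O7 bonds: C6 now bears the methyl group, two hydrogens and O7, and O7 bears the former H9. Beside it stands `[BH2:8][NH2:9]`, where B8 and N9 remain joined, each bears two hydrogens, and neither carries a formal charge.

Electronic energies in the gas phase, barriers from the complex of the two partners; both levels on geometries from B3LYP-D3(BJ)/def2-SVP. The barriers here count from the complex to which the two molecules first bind: at B3LYP-D3(BJ)/def2-SVP it lies 12.7 kcal/mol below them, and from them the barrier would read -0.6 kcal/mol, a negative number. Keep basis-set superposition in mind: with a double-zeta basis, partners that sit close use each other's basis functions, so the complex and the saddle point both come out a few kcal/mol too low relative to the separated molecules. At B3LYP-D3(BJ)/def2-SVP this step's barrier is 12.1 kcal/mol, at B3LYP-D3(BJ)/def2-TZVP 12.6 kcal/mol: a move by +0.5 kcal/mol. That move has a median of +1.4 kcal/mol in its class (155 steps computed alike) and runs from +0.7 kcal/mol to +1.9 kcal/mol in eight of ten: this step lies under the lower end of that span. For a next step of this class computed alike: add the class's median to the barrier at B3LYP-D3(BJ)/def2-SVP and allow for 0.7 kcal/mol: in eight of ten or more of these steps the sum lay that near the barrier at B3LYP-D3(BJ)/def2-TZVP. On this step itself 12.1 kcal/mol with the median added gives 13.5 kcal/mol, 0.9 kcal/mol from the 12.6 kcal/mol at B3LYP-D3(BJ)/def2-TZVP: outside that allowance; with nothing added the two barriers lie 0.5 kcal/mol apart; this step is one of the 155 steps counted.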